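Let us start with what the forecaster could see: the structures, the bonds that change, the level, the medium and what was asked. It could see no number from the calculation, and we keep that in mind as we work along the board.

We put the step up first: `[CH:5]#[N+:9][S-:8].C[C:1](C)=[CH:7]c1cccc(Cl)c1>>C[C:1]1(C)[CH:5]=[N:9][S:8][C@H:7]1c1cccc(Cl)c1`.

The step drawn here, read from left to right, is a 1,3-dipolar cycloaddition of a nitrile sulfide to an alkene.

Partner A is `[CH:5]#[N+:9][S-:8]`, which bears C5, S8 and N9, and partner B is `C[C:1](C)=[CH:7]c1cccc(Cl)c1`, which bears C1 and C7.

Reading along partner A, we meet C5 at one end, N9 in the middle and S8 at the other end. N9 carries the formal positive charge and S8 the formal negative one. On partner B, C1 holds two methyl groups, while C7 holds a hydrogen and the chlorophenyl ring. Two bonds form, C5-C1 and S8-C7, while C1-C7 drops to a single bond and C5-N9 drops from a triple to a double bond. The drawn product has a ring of five atoms.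

Now let us follow the forecaster from those drawings. The forecaster reasoned that two new single bonds at the price of multiple-bond character alone would make the step strongly exothermic, and that the transition state should sit early. It pictured the sulfur end as large and soft, with long and weak partial bonds. The two methyl groups on C1 should stretch C5-C1 somewhat during the approach, in the forecaster's view. The forecaster reasoned that the size of sulfur and the delocalizing ring on C7 would keep S8-C7 the longer of the two partial bonds. For the barrier, it expected the small frontier-orbital gap of a reactive dipole to hold the climb down, and it expected the methyl groups on C1 and the lost conjugation between the alkene and the ring to push it back up.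

Now we turn to the calculation, and we take the overall shape of the path before anything else.

The path runs in one stage.

The optimised saddle point has C5-C1 at 2.19 Å at the transition state.

The forecast of 2.25 Å for C5-C1 came out 0.06 Å too long, which counts as a hit.

Moving across the ring-to-be, we find S8-C7 at 2.95 Å.

The forecast of 2.55 Å for S8-C7 came out 0.40 Å too short.

For scale, we write beside these two entries C5-C1 at 1.52 Å at the product end of the path and S8-C7 at 1.86 Å.

Lengths alone tell us only part of the story, so we look at the electrons next, and the bond orders are of Wiberg's kind, in the IAO basis and the charges are IAO charges, at B3LYP-D3(BJ)/def2-SVP.

The two forming bonds carry C5-C1 with a bond order of 0.29 at the transition state and S8-C7 with a bond order of 0.20. Alongside them stand C5-N9 with a bond order of 2.22 and C1-C7 with a bond order of 1.54.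

How far have the forming bonds come?

C5-C1 stands at 30% of its change in bond order, and S8-C7 stands at 21% of its change in bond order.

On average the two forming bonds stand at 26% of their change in bond order.

The blind forecast that the transition state would be early holds: this is an early transition state.

On the sulfur end of partner A, the calculation has a charge of -0.10 e on S8 at the reactant end of the path and a charge of 0.01 e on S8 at the transition state. On the carbon end of the same partner, we read a charge of -0.06 e on C5 at the reactant end of the path and a charge of -0.06 e on C5 at the transition state.

That leaves the energies, and we need a convention before we write any of them down: what follows is electronic energy with zero-point energy at ωB97M-V/def2-TZVP on geometries from B3LYP-D3(BJ)/def2-SVP in the gas phase wherever nothing else is named, with each barrier counted from the separated molecules.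

Overall, the step comes with a reaction energy of -46.7 kcal/mol in electronic energy with zero-point energy between the separate, relaxed molecules of the two sides at ωB97M-V/def2-TZVP//B3LYP-D3(BJ)/def2-SVP in the gas phase.

Our first figure for the climb is a 6.1 kcal/mol barrier in electronic energy above the separated molecules at B3LYP-D3(BJ)/def2-SVP in the gas phase.

We can pull the saddle point apart into its two partners and ask what each one pays. Here the electronic distortion energy of partner B at B3LYP-D3(BJ)/def2-SVP in the gas phase, 7.6 kcal/mol, is smaller than that of partner A, 13.2 kcal/mol.

Between the two of them, the calculation has an electronic interaction energy of -14.8 kcal/mol between the two distorted partners at the transition state at B3LYP-D3(BJ)/def2-SVP in the gas phase.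

Going from the gas phase to the SMD (solvation model based on density) continuum model of toluene at B3LYP-D3(BJ)/def2-SVP, in electronic energy, raises the barrier, counted from the separated molecules, by 2.0 kcal/mol.

Going from the gas phase to the SMD (solvation model based on density) continuum model of acetonitrile at B3LYP-D3(BJ)/def2-SVP, in electronic energy, raises the barrier, counted from the separated molecules, by 2.3 kcal/mol.

Back in the gas phase, we compare functionals on one fixed set of structures, and the barrier in electronic energy with zero-point energy above the separated molecules in the gas phase, always with the saddle point and the minima on both sides as optimised at B3LYP-D3(BJ)/def2-SVP, comes to 7.1 kcal/mol at B3LYP-D3(BJ)/def2-SVP, 16.4 kcal/mol at B3LYP/6-31G(d), 12.2 kcal/mol at M06-2X/6-311+G(d,p), 14.4 kcal/mol at ωB97X-D/def2-TZVP and 12.9 kcal/mol at ωB97M-V/def2-TZVP.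

The blind forecast of 12.0 kcal/mol for the barrier in electronic energy with zero-point energy above the separated molecules at ωB97M-V/def2-TZVP//B3LYP-D3(BJ)/def2-SVP in the gas phase came out 0.9 kcal/mol too low, which counts as a hit.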